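Start with the ring of atoms in which the bonds change, and read it off the reaction as drawn: `COC(=O)[N-:2]/[N+:9](C)=[N:6]/C.C[CH:5]=[CH2:3]>>COC(=O)[N:2]1[N:9](C)[N:6](C)[CH2:3][C@@H:5]1C`. The step drawn here, read from left to right, is a 1,3-dipolar cycloaddition of an azimine to an alkene. Which atoms make up that ring? At the saddle point five atoms stand in it, N2, N9 and N6 from the azimine and C3 and C5 from the alkene, and the transition state is endo.

Now take the two molecules one at a time. What is the azimine `C/[N:6]=[N+:9](\C)[N-:2]C(=O)OC`? It is an open chain of three nitrogens, joined in the order N2, N9, N6. You will see a formal negative charge on N2 and a formal positive charge on N9, and a double bond joins N9 to N6. What does each nitrogen carry? N2 bears a methoxycarbonyl group, N9 bears a methyl group, and N6 bears a methyl group as well. So the two ends of the chain carry different groups, and you should keep track of which end is which.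

And the alkene `[CH2:3]=[CH:5]C`? It is propene. C3 is its methylene end, with two hydrogens, and C5 carries one hydrogen and a methyl group.

Which bonds change? Each end of the nitrogen chain meets one end of the alkene. N6-C3 forms, and N2-C5 forms. N6-N9 drops to a single bond, and C3-C5 drops to a single bond.

What do you have at the end? The product `COC(=O)[N:2]1[C@@H:5](C)[CH2:3][N:6](C)[N:9]1C` is a saturated ring of N2, N9, N6, C3 and C5, and it is drawn with no formal charges. Walk round it and check the groups. N2 still bears the methoxycarbonyl group, and its new neighbour is C5, which carries the methyl group from propene and is drawn as a stereocentre. N9 keeps its methyl group in the ring. N6 keeps its methyl group too, and its new neighbour is the methylene carbon C3.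

Counted from the complex of the two partners, the energies are electronic, at B3LYP-D3(BJ)/def2-SVP in the gas phase; how far a bond has come is measured by the share made of its change in Wiberg bond order from end to end of the path. 14.9 kcal/mol up to the saddle point, -32.6 kcal/mol from end to end of the path. The saddle point in numbers: N6-C3 2.14 Å (bond order 0.38) and N2-C5 2.19 Å (bond order 0.33). At the saddle point the two forming bonds have come 36% of their way on the mean; its class, 202 steps computed alike, has a median of 39%, with eight of ten from 34% to 42%: this step lies inside that span. Cut in two at their median reaction energy, -29.3 kcal/mol, these steps part so: the more downhill half has its saddle points at a median of 37%, the other half at 39%: in this class the bonds have come less far at the saddle points of the more downhill steps; this step is of the more downhill half. Three classes computed alike, in the order of their median reaction energies, each with that median and with the median of how far the bonds have come at its saddle points: a 1,3-dipolar cycloaddition of an azomethine ylide to an alkyne, 126 steps: -67.5 kcal/mol, 21%; this step's class, 202 steps: -29.3 kcal/mol, 39%; a Cope rearrangement, 509 steps: -2.0 kcal/mol, 49%. In this step's class the bonds have come within 5 points of the class's median in eight of ten or more of the steps: so much to allow for on a next step of the class; less far the more downhill that next step is.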